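Can you take me through this step, bond by bond, and tell me how high its barrier is: `CN1[CH2:5][CH:3]=[C:7](C(C)(C)C)[CH2:1]1>>Cn1[cH:5][cH:3][c:7](C(C)(C)C)[cH:1]1.[H][H]`?

Start with the groups on and beside the reacting atoms of `CN1[CH2:5][CH:3]=[C:7](C(C)(C)C)[CH2:1]1`. The ring holds one nitrogen and four carbons, and a methyl group sits on the nitrogen. The nitrogen is bonded to two methylene carbons, C5 and C1. C5 bears H5 and one other hydrogen, and C1 bears H1 and one other hydrogen. C5 is bonded to C3, a ring carbon with one hydrogen of its own. C1 is bonded to C7, a ring carbon that bears a tert-butyl group and has no hydrogen. C3 and C7 share the one double bond of the ring.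

As drawn, from left to right, this step is a loss of dihydrogen from a five-membered ring (a 1,4-elimination across the ring).

Now take the two named hydrogens. H5-C5 breaks and C1-H1 breaks, so two bonds to hydrogen are lost from the ring. The new bond H5-H1 forms, and this gives `[H][H]`. The carbon framework answers with three changes of bond order. C3-C7 drops to a single bond. C5-C3 rises to a double bond, and C7-C1 rises to a double bond as well. The ring that remains is `Cn1[cH:5][cH:3][c:7](C(C)(C)C)[cH:1]1`, with the same five ring atoms and two double bonds, and C5 and C1 now bear one hydrogen each. The methyl group stays on the nitrogen, and the tert-butyl group stays on C7.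

Counted from the reactant at its lowest located minimum: electronic energies, gas phase, geometries from B3LYP-D3(BJ)/def2-SVP throughout. 45.6 kcal/mol at B3LYP-D3(BJ)/def2-SVP, 47.9 kcal/mol at ωB97M-V/def2-TZVP: this step's barrier moves by +2.3 kcal/mol between the two. The class's own record, 149 steps computed alike: a median move of +2.8 kcal/mol, eight of ten from +2.2 kcal/mol to +3.6 kcal/mol: this step lies inside that span. Add the class's median to a barrier at B3LYP-D3(BJ)/def2-SVP: in eight of ten or more of these steps the sum lay within 0.8 kcal/mol of the barrier at ωB97M-V/def2-TZVP; on a next step of the class allow for as much. Held against this step: the sum, 48.4 kcal/mol, lies 0.5 kcal/mol from the barrier at ωB97M-V/def2-TZVP, 47.9 kcal/mol: inside the allowance.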